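Two bonds have to be made in `CN(C)C(=O)[C:5]#[N+:7][N-:3]C.FC(F)(F)[C:8]#[N:4]>>CN(C)C(=O)[c:5]1[n:7][n:3](C)[c:8](C(F)(F)F)[n:4]1`: C5-N4 and N3-C8, and none has to break outright. C5-N7 and N4-C8, both triple as drawn on the left, stay in place as ring bonds on the right. The step drawn here, read from left to right, is a 1,3-dipolar cycloaddition of a nitrile imine to a cyano group. Partner A is `C[N-:3][N+:7]#[C:5]C(=O)N(C)C`, which bears N3, C5 and N7, and partner B is `[N:4]#[C:8]C(F)(F)F`, which bears N4 and C8. Now look at what sits on the reacting atoms. C5 carries the dimethylamide group, N3 carries a methyl group, and C8 carries the trifluoromethyl group. The product is a five-membered ring.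

That leaves you with three questions. Which partner gives electrons? What does the saddle point look like? How high is the climb? Start with the orbitals: the gap from the HOMO of partner A to the LUMO of partner B at B3LYP-D3(BJ)/def2-SVP, 5.3 eV, is smaller than the gap from the HOMO of partner B to the LUMO of partner A at B3LYP-D3(BJ)/def2-SVP, 9.8 eV. Does charge really move from partner A to partner B? Note that charges are IAO charges and bond orders are Wiberg bond orders in the IAO basis, at B3LYP-D3(BJ)/def2-SVP. In the calculation, partner A has given up 0.21 e of charge at the transition state, and partner B has taken up 0.21 e of charge at the transition state.

Now the geometry. The optimised saddle point has 2.42 Å for C5-N4 and 1.99 Å for N3-C8 at the transition state. The finished ring has C5-N4 measuring 1.36 Å at the product end of the path and N3-C8 measuring 1.36 Å. How far has each bond come? C5-N4 has covered 15% of the way to its product bond order at the transition state, and N3-C8 has covered 26% of the way to its product bond order. Where does that put you on the path? On average the two forming bonds stand at 20% of their change in bond order, and the saddle point is early. As for its shape, the path runs in one stage.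

For the energies, unless something else is named, an energy here is a free energy (low modes after Grimme, 1 atm) at ωB97M-V/def2-TZVP on geometries from B3LYP-D3(BJ)/def2-SVP in the gas phase and a barrier is counted from the separated molecules. What does it cost to bend each partner into shape? Here the electronic distortion energy of partner B at B3LYP-D3(BJ)/def2-SVP in the gas phase, 8.5 kcal/mol, is smaller than that of partner A, 12.4 kcal/mol. Set against that stands an electronic interaction energy of -22.3 kcal/mol between the two distorted partners at the transition state at B3LYP-D3(BJ)/def2-SVP in the gas phase. So how high is the climb? The calculation gives a barrier that comes to 18.9 kcal/mol in free energy (low modes after Grimme, 1 atm) above the separated molecules at ωB97M-V/def2-TZVP//B3LYP-D3(BJ)/def2-SVP in the gas phase. And where does the step end? It ends at a reaction energy that comes to -71.0 kcal/mol in free energy (low modes after Grimme, 1 atm) between the separate, relaxed molecules of the two sides at ωB97M-V/def2-TZVP//B3LYP-D3(BJ)/def2-SVP in the gas phase.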